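Which bonds have to be made and broken in `COC(OC)[C:3]1=[CH:6][C@H:7](OC)[C:8]1=O>>COC(OC)[C:3](/[CH:6]=[CH:7]\OC)=[C:8]=O`?

As drawn, from left to right, this step is an electrocyclic ring opening of a cyclobutenone to a vinylketene.

Take the reactant and walk round its ring with me. You have four carbons in that ring: C3, C6, C7 and C8. C3 and C6 share the ring's double bond. C8 is the ketone carbon, with its oxygen doubly bound and with C3 and C7 as its ring neighbours. What sits on C3? A dimethoxymethyl group: one carbon bearing two methoxy groups and a hydrogen. C6 carries a single hydrogen. C7 is the saturated carbon of the ring; it carries a methoxy group and a hydrogen, and it is a stereocentre as drawn.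

Which bond is lost? C8-C7 breaks, and with that the four-membered ring opens. What happens to the remaining ring bonds? C8-C3 rises to a double bond. C6-C7 rises to a double bond. C3-C6 drops to a single bond. Does any pair of atoms become bonded that was unbonded on the left? None does: the other three changes are changes of order between atoms already joined. Is anything added or removed? Nothing is, as you can check by counting atoms on both sides, and the dimethoxymethyl group and the methoxy group on C7 keep all their bonds as drawn.

So what do you have on the right? An open chain, `CO/[CH:7]=[CH:6]\[C:3](=[C:8]=O)C(OC)OC`, ending in a ketene unit: C8 now has C3 as its sole carbon neighbour, with a double bond to C3 and one to its oxygen. C7 has become a doubly bound carbon with its methoxy group drawn cis to C3, and its stereocentre is gone.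

B3LYP-D3(BJ)/def2-SVP for energies, geometries and harmonic frequencies alike, an ideal gas at 298.15 K and 1 atm; in this class one molecule passes through the saddle point, and barriers count from the reactant at its lowest located minimum.

A Gibbs free energy of activation adds to the electronic barrier the changes in zero-point energy, thermal enthalpy and, times minus the temperature, entropy.

In electronic energy 32.0 kcal/mol, in free energy 30.2 kcal/mol: this reaction's correction comes to -1.8 kcal/mol.

The entropy term alone comes to -0.3 kcal/mol: a single molecule keeps its translation and nearly all its rotation on the way to the saddle point.

Over 606 counted reactions of the class: a median of -1.8 kcal/mol, -2.4 kcal/mol to -1.3 kcal/mol for four in five; here it lies inside that range.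

Among these reactions a correction of -1.8 kcal/mol brought the electronic barrier to the one in free energy, within a margin of 0.6 kcal/mol, in at least four cases in five.

Here: 32.0 kcal/mol less 1.8 kcal/mol leaves 30.2 kcal/mol, against 30.2 kcal/mol computed: 0.0 kcal/mol apart, inside the margin.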